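`CC(C)(C)[N+:6](=[CH2:1])[O-:5].FC(F)(F)[C:4]#[CH:9]>>CC(C)(C)[N:6]1[CH2:1][CH:9]=[C:4](C(F)(F)F)[O:5]1`

`CC(C)(C)[N+:6](=[CH2:1])[O-:5].C[C:4]#[CH:9]>>CC(C)(C)[N:6]1[CH2:1][CH:9]=[C:4](C)[O:5]1`

Read from left to right, both reactions drawn here are of one class: each is a 1,3-dipolar cycloaddition of a nitrone to an alkyne.

Both reactions start from the same nitrone, `[CH2:1]=[N+:6]([O-:5])C(C)(C)C`: a methylene end, C1, double-bonded to the positively charged nitrogen N6, which also carries a tert-butyl group and the negatively charged oxygen O5. Its partner in the trifluoromethyl member is `[CH:9]#[C:4]C(F)(F)F`, and in the methyl member it is `[CH:9]#[C:4]C`. Each partner is a terminal alkyne, with a hydrogen on C9 and the varied group on C4. The bond changes are the same in the trifluoromethyl member and the methyl member. Two new bonds form: C1-C9 and O5-C4. No bond breaks outright: C1-N6 drops to a single bond, and the triple bond C9-C4 drops to a double bond. The formal charges on N6 and O5 are gone in the product. The one group that is changed is the group on C4: the trifluoromethyl group in the one member, the methyl group in the other. It sits directly on a reacting atom: C4 takes the new bond to O5. Each product is a five-membered ring of N6, C1, C9, C4 and O5, with N6 bonded to O5 and a double bond between C9 and C4. The tert-butyl group stays on N6, and the varied group stays on C4, next to the ring oxygen.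

A gap is called only where it is larger than 1.0 kcal/mol; either member's barrier starts from the separated molecules; the numbers compared are electronic energies at B3LYP-D3(BJ)/def2-SVP; the geometries come from the gas phase for both media.

In the gas phase one finds a barrier of 2.9 kcal/mol for the trifluoromethyl member and of 8.5 kcal/mol for the methyl member; the trifluoromethyl member's is the lower by 5.6 kcal/mol.

For the trifluoromethyl member the barrier in a conductor-like polarizable continuum model of acetonitrile is 4.8 kcal/mol, for the methyl member it is 12.3 kcal/mol; the gap is 7.5 kcal/mol, and the lower barrier is the trifluoromethyl member's.

The trifluoromethyl member's barrier moves by +1.9 kcal/mol from the gas phase to the conductor-like model of acetonitrile, the methyl member's by +3.8 kcal/mol; the methyl member's barrier less the trifluoromethyl member's makes a gap of +5.6 kcal/mol before the change and of +7.5 kcal/mol after, a move of 1.9 kcal/mol.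

With 266 pairs of 274 reactions of this class counted, 4.0 kcal/mol is the median size of a barrier's move and 0.4 kcal/mol that of a gap's; eight of ten gaps move by 0.8 kcal/mol or less; the order that is called in the gas phase, in 183 pairs, stands in the conductor-like model of acetonitrile in 162, is turned round in 1 and is too close to call in 20; the count holds this pair too.

When a further pair of the class is taken up, the gap in the conductor-like model of acetonitrile is estimated as the gap in the gas phase, plus or minus 0.8 kcal/mol in eight cases of ten; a barrier by itself moves by 4.0 kcal/mol in the median, at least twice as far as a gap (0.4 kcal/mol); what is counted is how the change of medium carries through a pair, not the error of the continuum model.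

With 1.9 kcal/mol, the move of this pair's gap lies beyond the 0.8 kcal/mol that eight of ten keep; and the order stands: the lower barrier is the trifluoromethyl member's in the gas phase and in the conductor-like model of acetonitrile.

How often such an estimate holds was counted on some computed cases of the class; for further cases it may hold less often.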